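Two ketenes meet in this step, and one product comes out: `CC(C)=[C:8]=[O:3].CC(C)[C:5](C)=[C:1]=O>>CC(C)=[C:8]1[O:3][C:1](=O)[C@:5]1(C)C(C)C`. Take the substituents atom by atom. One partner, `CC(C)=[C:8]=[O:3]`, has a carbon bearing two methyl groups, double-bonded to C8, and C8 is double-bonded to O3. C8 bears no group of its own: its two double bonds are all it has. The two methyl groups stand on the neighbouring carbon, which takes no part in the bond changes. The other partner, `CC(C)[C:5](C)=[C:1]=O`, is also built on a chain of three atoms: C5 is double-bonded to C1, and C1 is double-bonded to an unlabelled oxygen. Here the substituents stand directly on a reacting atom: C5 carries one methyl group and one isopropyl group, and C1 bears no group of its own.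

The product, `CC(C)=[C:8]1[O:3][C:1](=O)[C@:5]1(C)C(C)C`, contains a four-membered ring with one oxygen in it, a lactone. Going round it, one meets C8, O3, C1 and C5, and then C8 again. So each partner supplies a neighbouring pair of ring atoms: C8 and O3 from one, C1 and C5 from the other. Two bonds form to join the pairs: C5-C8 links carbon to carbon, and C1-O3 links the carbonyl carbon of one ketene to the oxygen of the other. Each pair began with a double bond between its atoms: C5-C1 drops to a single bond, and C8-O3 drops to a single bond. C1 keeps its unlabelled oxygen as a carbonyl group, so C1 and O3 make up the ester link of the lactone. C8 keeps its double bond to the carbon with two methyl groups, and that double bond now stands outside the ring. C5 ends with four different groups on it, namely C1, C8, a methyl and an isopropyl, and the product is drawn with one configuration at that centre.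

No structure was relaxed in a solvent: each number there rests on single points at the gas-phase geometries and is set against the gas phase; energies are electronic, at B3LYP-D3(BJ)/def2-SVP, the barrier counted from the complex of the two partners; 0.5 kcal/mol or less counts as about the same. The calculation finds a barrier of 26.5 kcal/mol in the gas phase. Acetonitrile lowers the barrier by 5.5 kcal/mol in the conductor-like model and lowers it by 5.4 kcal/mol in SMD. Toluene lowers the barrier by 2.9 kcal/mol in the conductor-like model and lowers it by 2.2 kcal/mol in SMD. Acetonitrile leaves the barrier 2.6 kcal/mol below where toluene leaves it, both in the conductor-like model. The charges are IAO charges. The labelled atoms are C1 and C5, the two ketene carbons of one partner, and C8 and O3, the carbonyl carbon and oxygen of the other; C5-C8 and C1-O3 form, and C5-C1 and C8-O3 drop to single bonds. Signs aside, the labelled atoms bear 0.11 e more charge at the transition state than at the reactant end of the path. In every 100 of the 2,962 steps computed alike whose labelled atoms bear over 0.10 e more charge, signs aside, at the transition state, acetonitrile in the conductor-like model lowers the barrier in 71, raises it in 9 and leaves it about the same in 20: this step belongs to the 71 with the lower barrier; in SMD acetonitrile lowers this step's barrier.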